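What has to happen in `CO[C:7]1=[CH:8][CH2:2][C:9](=O)[O:3][CH2:1]1` before anything can be said about its barrier? Two bonds break: C2-C9, between a ring methylene and the carbonyl carbon, and C1-O3, between the other ring methylene and the ring oxygen. The remaining changes can be read off the drawn structures. C2-C8 rises to a double bond, C7-C1 rises to a double bond, O3-C9 rises to a double bond, and C8-C7 drops to a single bond. The six-membered lactone thus falls apart into two molecules, the methoxy-bearing diene `C=CC(=C)OC` and `O=C=O`. No new bond forms between atoms that were unbonded.

A sceptic asks next what a barrier for this step means at all. From which structure is it counted, in which kind of energy, and on whose geometries? The convention must be fixed before any number is quoted: barriers are counted from the reactant at its lowest located minimum; unless something else is named they are given in electronic energy, in the gas phase, at B3LYP-D3(BJ)/def2-SVP. The saddle point and the minima on both sides were optimised there, and the other levels are single points on those structures.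

How high is the climb at the geometry's own level? The optimised structures yield a barrier of 45.0 kcal/mol in electronic energy above the reactant at its lowest located minimum at B3LYP-D3(BJ)/def2-SVP in the gas phase. What does the same saddle point cost elsewhere? Taking the levels one name after another, the single points bring a barrier of 54.0 kcal/mol in electronic energy above the reactant at its lowest located minimum at M06-2X/6-31G(d)//B3LYP-D3(BJ)/def2-SVP in the gas phase. Next in line stands a barrier of 47.5 kcal/mol in electronic energy above the reactant at its lowest located minimum at PBE0-D3(BJ)/def2-TZVP//B3LYP-D3(BJ)/def2-SVP in the gas phase. The remaining level returns a barrier of 48.4 kcal/mol in electronic energy above the reactant at its lowest located minimum at ωB97X-D/6-311+G(d,p)//B3LYP-D3(BJ)/def2-SVP in the gas phase.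

What of the balance between the lactone and its two fragments? At the geometry's own level the calculation finds a reaction energy of 1.0 kcal/mol in electronic energy between the separate, relaxed molecules of the two sides at B3LYP-D3(BJ)/def2-SVP in the gas phase. In the same order as above, the single points offer a reaction energy of 6.6 kcal/mol in electronic energy between the separate, relaxed molecules of the two sides at M06-2X/6-31G(d)//B3LYP-D3(BJ)/def2-SVP in the gas phase. Then comes a reaction energy of 3.4 kcal/mol in electronic energy between the separate, relaxed molecules of the two sides at PBE0-D3(BJ)/def2-TZVP//B3LYP-D3(BJ)/def2-SVP in the gas phase. The fourth value is a reaction energy of -0.7 kcal/mol in electronic energy between the separate, relaxed molecules of the two sides at ωB97X-D/6-311+G(d,p)//B3LYP-D3(BJ)/def2-SVP in the gas phase.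

How does each barrier stand against that of the geometry's own level? In electronic energy in the gas phase, the change from B3LYP-D3(BJ)/def2-SVP to M06-2X/6-31G(d)//B3LYP-D3(BJ)/def2-SVP raises the barrier, counted from the reactant at its lowest located minimum, by 9.0 kcal/mol. In electronic energy in the gas phase, the change from B3LYP-D3(BJ)/def2-SVP to PBE0-D3(BJ)/def2-TZVP//B3LYP-D3(BJ)/def2-SVP raises the barrier, counted from the reactant at its lowest located minimum, by 2.5 kcal/mol. In electronic energy in the gas phase, the change from B3LYP-D3(BJ)/def2-SVP to ωB97X-D/6-311+G(d,p)//B3LYP-D3(BJ)/def2-SVP raises the barrier, counted from the reactant at its lowest located minimum, by 3.4 kcal/mol.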